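In `[CH2:1]=[N+:6]=[N-:3].Fc1cc(F)cc([C:9]#[N:8])c1>>Fc1cc(F)cc([C:9]2=[N:8][N:3]=[N:6][CH2:1]2)c1` no bond has to be broken outright, and the two bonds to be made are C1-C9 and N3-N8. The step drawn here, read from left to right, is a 1,3-dipolar cycloaddition of a diazo compound to a nitrile. The diazo partner is diazomethane, a chain of three atoms: C1, N6 and N3. C1 is a methylene carbon that carries two hydrogens and is double-bonded to N6. N6 is the middle atom of the chain and has the formal plus charge. N3 is the terminal nitrogen, has the formal minus charge, and is bonded to N6 alone. The nitrile partner is a benzene ring with three substituents: one cyano group and two fluorine atoms. Both fluorines stand meta to the cyano group, and the ring carbon between them carries a hydrogen. C9 is the cyano carbon, bonded to the benzene ring and triple-bonded to N8. N8 is the terminal nitrogen of the cyano group and has no other neighbour. Going across the arrow, the methylene carbon C1 joins C9, and the terminal nitrogen N3 joins N8. C1-N6 drops to a single bond, and C9-N8 drops to a double bond. N6-N3 is drawn as a double bond on both sides of the arrow. The product is a neutral ring of five atoms, closed by the new bonds C1-C9 and N3-N8. In that ring C1 is a methylene carbon that keeps its two hydrogens, and C9 bears the difluorophenyl ring. Counted from the separated molecules: electronic energies, gas phase, geometries from B3LYP-D3(BJ)/def2-SVP throughout. From B3LYP-D3(BJ)/def2-SVP to ωB97M-V/def2-TZVP this step's barrier goes from 16.9 kcal/mol to 20.3 kcal/mol: by +3.4 kcal/mol. That move has a median of +3.5 kcal/mol in its class (44 steps computed alike) and runs from +2.9 kcal/mol to +6.3 kcal/mol in eight of ten: this step lies inside that span. A next step of this class computed alike: its barrier at B3LYP-D3(BJ)/def2-SVP plus the class's median, give or take 2.8 kcal/mol, is what to expect at ωB97M-V/def2-TZVP: it held in eight of ten or more of these steps. For this step too the sum came within the allowance: 20.4 kcal/mol, 0.1 kcal/mol from its barrier at ωB97M-V/def2-TZVP; without the median added the miss is 3.4 kcal/mol; this step is one of the 44 steps counted.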